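`C[C:1](C)(C=O)[C:8](=[O:3])[N-:5][Br:7]`

A: Look at C1 in the reactant. It carries two methyl groups and an aldehyde group, and its fourth bond goes to the carbonyl carbon C8. C8 also holds O3 and the nitrogen N5. N5 bears the bromine Br7 and the formal negative charge. The step as drawn is `C[C:1](C)(C=O)[C:8](=[O:3])[N-:5][Br:7]>>C[C:1](C)(C=O)[N:5]=[C:8]=[O:3].[Br-:7]`.

B: What has to change between the two sides?

A: C1-C8 breaks, C1-N5 forms, and N5-Br7 breaks. C8-N5 rises to a double bond. On the right, C1 sits on N5, C8 stands between N5 and O3 with a double bond to each, and the bromine is a free anion.

A: As drawn, from left to right, this step is a Hofmann rearrangement of an N-haloamide anion to an isocyanate and a halide ion.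

B: How high is the saddle point between those two ends? From which starting point is that height counted? And how far does the number move when the level changes?

A: Take the convention first: energies are given in electronic energy at ωB97M-V/def2-TZVP//B3LYP-D3(BJ)/ma-def2-SVP (with p functions on hydrogen) in a conductor-like polarizable continuum model of water and a barrier is counted from the reactant at its lowest located minimum, unless something else is named; the geometries were optimised in that medium too. On that count, the calculation finds a 20.0 kcal/mol barrier above the reactant at its lowest located minimum, in electronic energy at ωB97M-V/def2-TZVP//B3LYP-D3(BJ)/ma-def2-SVP (with p functions on hydrogen) in a conductor-like polarizable continuum model of water.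

B: The path has its own minimum at the reactant end. What does a count from that point give?

A: From that minimum, the step has a 20.0 kcal/mol barrier above the minimum at the reactant end of the path, in electronic energy at ωB97M-V/def2-TZVP//B3LYP-D3(BJ)/ma-def2-SVP (with p functions on hydrogen) in a conductor-like polarizable continuum model of water.

B: Now keep the structures and change only the level. What comes out for the same saddle point?

A: With the saddle point and the minima on both sides kept as optimised at B3LYP-D3(BJ)/ma-def2-SVP (with p functions on hydrogen), the barrier in electronic energy above the reactant at its lowest located minimum in a conductor-like polarizable continuum model of water comes to 14.7 kcal/mol at B3LYP-D3(BJ)/ma-def2-SVP (with p functions on hydrogen), 13.2 kcal/mol at B3LYP-D3(BJ)/def2-TZVP, 19.2 kcal/mol at M06-2X/def2-TZVP, 16.9 kcal/mol at PBE0-D3(BJ)/def2-TZVP and 20.0 kcal/mol at ωB97M-V/def2-TZVP.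

B: And where does the step lead, once the bromide has gone?

A: The step has a reaction energy that comes to -39.3 kcal/mol between the minima at the two ends of the path, in electronic energy at ωB97M-V/def2-TZVP//B3LYP-D3(BJ)/ma-def2-SVP (with p functions on hydrogen) in a conductor-like polarizable continuum model of water. The same two minima show a reaction energy that comes to -41.2 kcal/mol between the minima at the two ends of the path, in electronic energy at B3LYP-D3(BJ)/ma-def2-SVP (with p functions on hydrogen) in a conductor-like polarizable continuum model of water.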